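I begin with what is drawn: `[CH2:5]([NH2:2])C[C@]1(C)CCc2c(O1)cc(c(O)c2)OC.c1ccc2C([N:7]([O:1])C(=O)c2c1)=O>>c1(O)cc2c(cc1OC)O[C@](C[CH:5][NH2:2])(CC2)C.C1(=O)c2ccccc2C([N:7]1[OH:1])=O`. On the left stands the substrate. A six-membered ring holding one oxygen is fused to a benzene ring, and that benzene ring bears a methoxy group and a hydroxyl group. The ring carbon next to the ring oxygen carries a methyl group and a side chain of two carbons. That chain ends in C5, which bears N2 as an amino group and also H5. Beside it stands the phthalimide oxyl, with O1 on N7 of the imide ring. O1 carries no hydrogen. On the right, the former H5 sits on O1 and C5 keeps one hydrogen and an unpaired electron. I commit to this reading: H5-O1 forms and C5-H5 breaks.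

The drawing shows a hydrogen atom transfer to the phthalimide N-oxyl radical.

The forecaster was given the drawings, the changing bonds, the method and what was asked, but no number. It reasoned that the lone pair on N2 would overlap with the half-filled orbital on C5. It expected this overlap to weaken C5-H5 below the strength of an ordinary alkane bond. It expected charge to shift from the substrate toward the oxyl at the saddle point, and it thought this would give polar stabilisation. It assumed that the amino hydrogens or the phenol would bind the partners to the oxyl or carbonyl oxygens. It thought some of this binding would be lost at the transition state, and that this would raise the apparent barrier. The forecaster reasoned that this loss would be balanced against the activated bond. It guessed a figure for the barrier from that balance. For the geometry it expected a nearly linear transfer. It expected a slightly uphill step and a transition state close to symmetric but a little late. From this it guessed a length for each of the two bonds.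

Now I need an energy. Numbers mean gas-phase electronic energy, measured from the partners' complex. The source of the energies and coordinates is a neural network potential named OrbMol v2. The potential imitates ωB97M-V with def2-TZVPD. Every electronic energy carries a correction from a small network taught on related steps at the potential's target DFT level.

The calculation puts the step at an activation barrier of 20.7 kcal/mol. The blind guess of 11.0 kcal/mol for the barrier proved 9.7 kcal/mol too low. For the two minima I note an energy change of 4.9 kcal/mol from the first minimum to the last, where the products remain together as one complex. A single conformer and arrangement of the partners was followed, and a lower one is not ruled out.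

Next, the geometry. On the substrate side I read C5-N2 measuring 1.47 Å at the path's start, C5-N2 measuring 1.40 Å at the transition state and C5-N2 measuring 1.39 Å at the end of the path. On the imide side I read N7-O1 measuring 1.25 Å at the start of the path, N7-O1 measuring 1.32 Å at the saddle point and N7-O1 measuring 1.36 Å at the end of the path.

Now the breaking bond. The reactant has C5-H5 of length 1.10 Å at the start of the path. The saddle point has C5-H5 at 1.28 Å. The guess of 1.29 Å for C5-H5 turned out 0.01 Å too long.

Now the forming bond. The product has H5-O1 at 0.98 Å in the path's last minimum. The saddle point has H5-O1 measuring 1.34 Å. The guess of 1.23 Å for H5-O1 turned out 0.11 Å too short. The electronic energies contain no zero-point energy, while a hydrogen moves in this step. Not drawn is a hydrogen bond at the end, from the former H5 to a bridging oxygen (three bonds from C5).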